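Start with the drawing: `C=CC[N+:6](=[CH2:5])[O-:4].CN(C)/[CH:8]=[CH:7]/C#N>>C=CC[N:6]1[CH2:5][C@H:8](N(C)C)[C@@H:7](C#N)[O:4]1`.

I take the left partner. N6 carries a formal positive charge and O4 a formal negative charge. O4 hangs on N6 by a single bond. C5 is a methylene end, tied to N6 by a double bond. N6 also bears an allyl group. The carbon-carbon double bond of that group has no labelled atom on it, and it is drawn unchanged on both sides of the arrow.

Now the right partner. C8 and C7 share a double bond. C8 bears a dimethylamino group, with the nitrogen of that group directly on C8. C7 bears a cyano group. Each of these two carbons also carries one hydrogen. Both groups stay on their carbons across the arrow.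

Now the product side. C5 is joined to C8. O4 is joined to C7. So two bonds form: C5-C8 and O4-C7. C5-N6 drops to a single bond. C8-C7 drops to a single bond. N6 and O4 lose their formal charges. The two partners have become one molecule. Its ring as drawn holds five atoms: N6, C5, C8, C7 and O4. O4 now has two single bonds, one to N6 and one to C7. N6 has three single bonds, to O4, to C5 and to the allyl group. C8 and C7 are both drawn as stereocentres.

As drawn, from left to right, this step is a 1,3-dipolar cycloaddition of a nitrone to an alkene.

Time to put energies on this. Unless something else is named, an energy here is an electronic energy at B3LYP-D3(BJ)/def2-SVP in the gas phase and a barrier is counted from the complex of the two partners. The bond orders are of Wiberg's kind, in the IAO basis and the charges are IAO charges.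

I fix my eye on two pairs of atoms, C5 with C8 and O4 with C7. 4% of the way along the stretch of the path in which the bonds change, the electronic energy at B3LYP-D3(BJ)/def2-SVP in the gas phase lies 15.3 kcal/mol above the complex of the two partners; C5-C8 measures 2.63 Å (bond order 0.07), O4-C7 measures 2.51 Å (0.05).

Where does the transition state lie? 50% of the stretch of the path in which the bonds change lies before the transition state.

How far have the bond changes come there? Judged by how far the bond changes have come at the transition state, 44% on average (under 40% early, over 60% late), the transition state is central; the per cent of the stretch says where it lies on the way, which is another measure.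

How high is that transition state? The calculation gives a barrier of 29.4 kcal/mol in electronic energy above the complex of the two partners at B3LYP-D3(BJ)/def2-SVP in the gas phase, next to a barrier of 30.2 kcal/mol in electronic energy above the complex of the two partners at ωB97M-V/def2-TZVP//B3LYP-D3(BJ)/def2-SVP in the gas phase.

The path has a single stage.

I go back to the same two pairs, C5 with C8 and O4 with C7. 96% of the way along the stretch of the path in which the bonds change, the electronic energy at B3LYP-D3(BJ)/def2-SVP in the gas phase lies 7.5 kcal/mol above the complex of the two partners; C5-C8 measures 1.59 Å (bond order 0.92), O4-C7 measures 1.60 Å (0.84).

From the point at 96% of that stretch the energy has 8.6 kcal/mol yet to fall to the minimum at the product end of the path. The step carries a reaction energy of -1.1 kcal/mol in electronic energy between the minima at the two ends of the path at B3LYP-D3(BJ)/def2-SVP in the gas phase. B3LYP-D3(BJ)/def2-SVP puts this step's reaction energy too high: on the same geometries ωB97M-V/def2-TZVP gives -11.3 kcal/mol.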